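The question is which bonds the step `CCC(=O)[C:3]1=[CH:9][CH2:4][CH:2]=[C:7](C)[CH2:8]1>>CCC(=O)[c:3]1[cH:9][cH:4][cH:2][c:7](C)[cH:8]1.[H][H]` makes and breaks, and what its two sides come to. H4-H8 has to be made, and H4-C4 and C8-H8 have to be broken. The step drawn here, read from left to right, is a loss of dihydrogen from a cyclohexa-1,4-diene to an arene. The reactant `CCC(=O)[C:3]1=[CH:9][CH2:4][CH:2]=[C:7](C)[CH2:8]1` is one molecule, a ring of six carbon atoms that carries a propanoyl group and a methyl group. The propanoyl group stands on C3 and the methyl group on C7. C4 and C8 are the two methylene carbons of the ring, opposite each other, and beyond the ring they carry hydrogen alone, two atoms each. H4 is one of the pair on C4 and H8 is one of the pair on C8; each of these carbons keeps its other hydrogen. On the product side stand two molecules: `CCC(=O)[c:3]1[cH:9][cH:4][cH:2][c:7](C)[cH:8]1`, a benzene ring with the same two groups meta to each other, and `[H][H]`, the dihydrogen molecule made of H4 and H8. C4-C9, C4-C2, C3-C8 and C8-C7, drawn single in the reactant, gain double-bond character in the product ring. C9-C3 and C7-C2, drawn double in the reactant, are ring bonds of the benzene ring on the product side. The geometries, the harmonic frequencies and the energies all come from one level, B3LYP-D3(BJ)/def2-SVP in the gas phase; the class is one in which one molecule becomes two; both reaction energies are differences between the separate, relaxed molecules of the two sides, product side less reactant side; 298.15 K, every species an ideal gas at 1 atm. This step has an electronic reaction energy of 0.8 kcal/mol; in free energy it stands at -13.9 kcal/mol: a correction of -14.7 kcal/mol. The entropy term alone comes to -9.0 kcal/mol: two molecules move and turn freely where one did, and what was vibration is now free motion; zero-point energy and thermal enthalpy make up the other -5.7 kcal/mol of the correction. Across all classes, over 8,144 computed steps in which one molecule becomes two (none larger than 24 non-hydrogen atoms), the median correction is -15.1 kcal/mol, four in five from -17.1 kcal/mol to -13.3 kcal/mol; so a step of no known class is estimated by its electronic reaction energy less 15.1 kcal/mol, with 2.0 kcal/mol as the margin. The margin is too narrow for some kinds of splitting, though, which take off about 18 kcal/mol. The 117 steps counted for this class have their median correction at -13.8 kcal/mol, and four in five of the corrections lie between -15.3 kcal/mol and -13.3 kcal/mol; the step told here stands inside that range. For a further step of the class: take 13.8 kcal/mol off its electronic reaction energy to obtain the one in free energy; margin 1.5 kcal/mol, that range's farthest reach from its median; both margins are on the correction between the two kinds of energy, neither on the level's own error. On this step, by the count of molecules alone, 0.8 kcal/mol less 15.1 kcal/mol gives -14.3 kcal/mol, 0.4 kcal/mol from the computed -13.9 kcal/mol: inside the count's margin of 2.0 kcal/mol. The class's rule, worked likewise: 0.8 kcal/mol less 13.8 kcal/mol gives -13.0 kcal/mol, 0.9 kcal/mol from the computed -13.9 kcal/mol, inside the class's margin of 1.5 kcal/mol; the nearer estimate is the coarser one.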